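`C#[C:4]/[C:1](C)=[N:2]\[H].O=[C:9]=[O:7]`

On the imine carbon C1 sit a methyl group and an ethynyl group, the latter joined through C4. C1 also carries a double bond to N2, and N2 bears the hydrogen H2. The partner is carbon dioxide, with C9 at its centre and O7 as one of its two oxygens. The reaction as drawn is `C#[C:4]/[C:1](C)=[N:2]\[H].O=[C:9]=[O:7]>>C[C:1]#[N:2].C#[C:4][C:9](=O)[OH:7]`. Two bonds form, C9-C4 and O7-H2, and two break, C1-C4 and N2-H2. The ethynyl group crosses from C1 to C9, and H2 crosses from N2 to O7. C1-N2 rises to a triple bond, which gives the cyano group. C9-O7 drops to a single bond, which leaves a carboxylic acid on the alkyne. At the transition state C1, C4, C9, O7, H2 and N2 form a ring of six atoms.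

Looking only at these structures, the forecaster reasoned that carbon dioxide was a weak electrophile and that the alkynyl group was a poor migrating group. It expected that group to have to pass through a bridging geometry, and it expected the barrier to reflect both points. The forecaster argued that the new bond would stabilize negative character building on the migrating unit. C9-C4 should therefore form before C1-C4 stretched. The forecaster concluded that the transition state would be late because bond making would come first and the heavy atoms would shift once the proton had largely moved. It reasoned that the light proton and the slower heavy atoms would be separated enough to give one transition state with two stages on the path.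

What follows is electronic energy at B3LYP-D3(BJ)/def2-SVP in the gas phase wherever nothing else is named, with each barrier counted from the complex of the two partners. The charges are IAO charges and the bond orders are of Wiberg's kind, in the IAO basis.

Look at C9-C4 and N2-H2. 25% into the stretch of the path in which the bonds change, the electronic energy at B3LYP-D3(BJ)/def2-SVP in the gas phase stands at 41.0 kcal/mol above the complex of the two partners; C9-C4 is 1.96 Å long (bond order 0.29), O7-H2 is 1.65 Å long (0.09), C1-C4 is 1.55 Å long (0.92), N2-H2 is 1.02 Å long (0.81).

How high is the barrier? The calculation gives a barrier in electronic energy above the complex of the two partners at B3LYP-D3(BJ)/def2-SVP in the gas phase that comes to 58.8 kcal/mol. Beside it stands a barrier in electronic energy above the complex of the two partners at ωB97M-V/def2-TZVP//B3LYP-D3(BJ)/def2-SVP in the gas phase that comes to 66.6 kcal/mol. The blind forecast of 40.0 kcal/mol for the barrier in electronic energy above the complex of the two partners at B3LYP-D3(BJ)/def2-SVP in the gas phase came out 18.8 kcal/mol too low.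

Where does the transition state lie? The transition state comes at 55% of the stretch of the path in which the bonds change. The blind forecast that the transition state would be late does not hold: judged by how far the bond changes have come, the transition state is central.

Do the bonds change together or one after the other? Along the path C9-C4 changes before N2-H2, and along the path C1-C4 and N2-H2 change together. The blind forecast that the heavy atoms would shift once the proton had largely moved therefore does not hold. C9-C4 reaches half of its change at 39% of the stretch of the path in which the bonds change, and C1-C4 reaches half of its change at 55% of that stretch. The blind forecast that C9-C4 would change before C1-C4 along the path holds: along the path C9-C4 changes before C1-C4. As for the shape of the path, the forecast that the path would run in two stages does not hold: along the path the bonds change in one stage.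

Next, look at C1-C4 and O7-H2. 75% into the stretch of the path in which the bonds change, the electronic energy at B3LYP-D3(BJ)/def2-SVP in the gas phase stands at 47.2 kcal/mol above the complex of the two partners; C9-C4 is 1.52 Å long (bond order 0.92), O7-H2 is 1.01 Å long (0.66), C1-C4 is 2.06 Å long (0.23), N2-H2 is 1.52 Å long (0.21). At 75% of that stretch the path is not yet at its end: the energy there lies 30.5 kcal/mol above the minimum at the product end of the path. The whole step comes with a 16.7 kcal/mol reaction energy in electronic energy between the minima at the two ends of the path at B3LYP-D3(BJ)/def2-SVP in the gas phase.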